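`FC(F)[C:6]#[N+:3][S-:4].CC(C)(C)[C:5]#[CH:1]`

A student asks: if the methyl group on C6 is swapped for a difluoromethyl group, what becomes of the barrier when this partner closes onto tert-butylacetylene?

Start with the drawings. The two partners are `FC(F)[C:6]#[N+:3][S-:4]` and `C[C:6]#[N+:3][S-:4]`, and each meets the same alkyne, `[CH:1]#[C:5]C(C)(C)C`. In both, C6 is joined to N3 and N3 to S4, with the positive formal charge on N3 and the negative one on S4. The alkyne has C5, which bears the tert-butyl group, and C1, which bears a hydrogen. C6-C5 forms and S4-C1 forms, and the ring closes. So the one change stands directly on a reacting atom, C6, and that atom ends up bonded to the carbon bearing the tert-butyl group.

What might one think before any energy is known? The forecaster reasoned that the two fluorines would pull electron density away from C6. It reasoned that both frontier orbitals of the partner would then lie lower, and that its empty orbital would sit closer to the filled orbital of the alkyne. The forecaster thought the methyl group would do the opposite in a mild way. The forecaster expected difluoromethyl to pay a small price beside the tert-butyl group, but it judged that price unable to override the electronic advantage. The forecaster concluded that the difluoromethyl member would have the lower barrier, and it guessed a figure for the gap.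

Barriers are counted from the separated molecules; unless something else is named they are given in electronic energy, in the gas phase, at ωB97M-V/def2-TZVP//B3LYP-D3(BJ)/def2-SVP. On the order of the two members, the blind forecast that the difluoromethyl member would have the lower barrier holds: the barrier in electronic energy above the separated molecules at ωB97M-V/def2-TZVP//B3LYP-D3(BJ)/def2-SVP in the gas phase for the methyl member, 16.6 kcal/mol, is higher than that for the difluoromethyl member, 11.8 kcal/mol. In the calculation, the barrier in electronic energy above the separated molecules at ωB97M-V/def2-TZVP//B3LYP-D3(BJ)/def2-SVP in the gas phase of the difluoromethyl member lies 4.8 kcal/mol below that of the methyl member. As for the size of that gap, the blind forecast of 2.0 kcal/mol for the gap by which the difluoromethyl member would lie below the other, both barriers taken in electronic energy above the separated molecules at ωB97M-V/def2-TZVP//B3LYP-D3(BJ)/def2-SVP in the gas phase, came out 2.8 kcal/mol too small.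

Now look at each transition state, one bond at a time. The varied group stands on C6. The bond to ask about next is C6-C5. In the optimised structures, C6-C5 at the transition state of the methyl member, 2.45 Å, is shorter than that bond at the transition state of the difluoromethyl member, 2.49 Å. Next comes S4-C1, the bond at the sulfur end of the chain. To speak of how far each bond has come, one convention is needed: the bond orders are of Wiberg's kind, in the IAO basis, at B3LYP-D3(BJ)/def2-SVP. The two members are about the same in the S4-C1 distance, the mean share of their change in bond order that the two forming bonds have made and the synchronicity, all at the transition state. Take each member on its own: S4-C1 and C6-C5 are about equally far along at the transition state of the difluoromethyl member, and at the transition state of the methyl member, S4-C1 and C6-C5 are about equally far along. The transition state is early in both members.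

The step ends in the closed ring, and there the reaction energy in electronic energy between the separate, relaxed molecules of the two sides at ωB97M-V/def2-TZVP//B3LYP-D3(BJ)/def2-SVP in the gas phase for the methyl member, -81.8 kcal/mol, is higher than that for the difluoromethyl member, -92.8 kcal/mol. To close, a second pair of barriers: the barrier in electronic energy above the separated molecules at B3LYP-D3(BJ)/def2-SVP in the gas phase for the difluoromethyl member, 5.9 kcal/mol, is lower than that for the methyl member, 12.2 kcal/mol.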